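Take the left-hand side first, and look at what sits at each reacting atom. In `CC[C:9]#[N+:5][CH2-:7]` you find an ethyl group on C9, while C7 is a methylene end with the formal negative charge, bonded to N5 with the formal positive charge. The partner, `C1C[C:8](=[O:4])C1`, is cyclobutanone, a four-membered ring with a carbonyl group. C8 is its carbonyl carbon, flanked by two ring methylene groups and double-bonded to O4. On the right-hand side stands `CC[C:9]1=[N:5][CH2:7][O:4][C:8]12CCC2`. As drawn, from left to right, this step is a 1,3-dipolar cycloaddition of a nitrile ylide to a carbonyl group.

What is new on the product side? C9-C8 forms, and C7-O4 forms. What is gone? The double bond of the carbonyl group: C8-O4 drops to a single bond. Does any bond break outright? As drawn, none does. The triple bond of the ylide has become a carbon-nitrogen double bond, and neither formal charge remains. What have you got now? A spiro compound: a five-membered ring holding one oxygen and one nitrogen shares one carbon with a four-membered ring of carbons. The shared carbon is C8, which now carries O4, C9 and its two ring methylene groups. C7 is a methylene group between N5 and O4.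

Electronic energies in the gas phase are used throughout; the geometries come from B3LYP-D3(BJ)/def2-SVP and stay the same at both levels; each reaction energy is taken between the separate, relaxed molecules of the two sides. This step's reaction energy reads -59.4 kcal/mol at M06-2X/def2-TZVP and -60.8 kcal/mol at ωB97M-V/def2-TZVP; that is a shift of -1.4 kcal/mol. Within the class, over 51 counted steps, shifts run from -1.8 kcal/mol to -1.0 kcal/mol in eight cases of ten, with a median of -1.4 kcal/mol; this step, one of those counted, lies inside that span. On a further step of the class, the class's rule gives its reaction energy at ωB97M-V/def2-TZVP as the one at M06-2X/def2-TZVP less 1.4 kcal/mol; the margin is 0.4 kcal/mol (how far the span above reaches from its median); the margin tells how well the one level can stand in for the other in this class, not how accurate either is. On this step -59.4 kcal/mol less 1.4 kcal/mol gives -60.8 kcal/mol, which is the value computed at ωB97M-V/def2-TZVP to the tenth.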